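`O=c1o[cH:9][cH:5][cH:7][c:2]1F.C1CC1[C:1]#[CH:8]>>O=C1O[C@@H:9]2[CH:5]=[CH:7][C@@:2]1(F)[CH:8]=[C:1]2C1CC1`

`O=c1o[cH:9][cH:5][cH:7][c:2]1F.C[Si](C)(C)[C:1]#[CH:8]>>C[Si](C)(C)[C:1]1=[CH:8][C@:2]2(F)C(=O)O[C@H:9]1[CH:5]=[CH:7]2`

Read from left to right, both reactions drawn here are of one class: each is a Diels-Alder reaction of a 2-pyrone with an alkyne.

The cyclopropyl member and the trimethylsilyl member share one diene, a fluorinated pyrone. Its ring has six atoms. The ring oxygen is bonded to C9 and the carbonyl carbon to C2, C9, C5, C7 and C2 make up the carbon chain of the ring, and the fluorine sits on C2. The partner in each member is a terminal alkyne, with a hydrogen on C8 and the varied group on C1. In both members two bonds form, C2-C8 and C9-C1, and no bond breaks as drawn. Within the pyrone ring, C7-C5 rises to a double bond, while C2-C7 and C5-C9 each drops to a single bond. C8-C1, a triple bond in the alkyne, is a double bond in the product. The one group changed is the substituent on C1: a cyclopropyl ring in the cyclopropyl member, a trimethylsilyl group, attached through silicon, in the trimethylsilyl member. It sits directly on a reacting atom, the one that gains the bond to C9. Each product is a bridged bicyclic lactone with C9 and C2 as bridgeheads, linked by C7-C5, by C8-C1 with the group on C1, and by the lactone oxygen and carbonyl carbon.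

For either member a barrier is the height above the separated molecules; no lower barrier is named where the two lie within 1.0 kcal/mol; the energies at both levels rest on the geometries optimised at B3LYP-D3(BJ)/def2-SVP; every barrier below is an electronic energy in the gas phase.

The cyclopropyl member comes to a barrier of 17.4 kcal/mol at B3LYP-D3(BJ)/def2-SVP, the trimethylsilyl member to one of 14.9 kcal/mol: the two lie 2.5 kcal/mol apart, and the trimethylsilyl member has the lower barrier.

At ωB97M-V/def2-TZVP, the cyclopropyl member has a barrier of 21.3 kcal/mol and the trimethylsilyl member one of 19.5 kcal/mol; the trimethylsilyl member's is the lower by 1.8 kcal/mol.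

With the change of level the cyclopropyl member's barrier moves by +3.9 kcal/mol and the trimethylsilyl member's by +4.6 kcal/mol: the gap (the trimethylsilyl member's barrier less the cyclopropyl member's) goes from -2.5 kcal/mol to -1.8 kcal/mol and so moves by 0.7 kcal/mol.

Taking the counted pairs of the class together, 533 pairs of 315 reactions, the median size of a barrier's move is 4.6 kcal/mol, that of a gap's move 0.6 kcal/mol; 1.4 kcal/mol or less is the move of eight gaps in ten; among the 344 pairs with a called gap at B3LYP-D3(BJ)/def2-SVP the order is the same at ωB97M-V/def2-TZVP for 251, the other way round for 14 and too close to call for 79; the count takes in this pair too.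

For a further pair of this class, take the gap at B3LYP-D3(BJ)/def2-SVP as the estimate of the gap at ωB97M-V/def2-TZVP, usually to within 1.4 kcal/mol; the barriers themselves move at least twice as far: 4.6 kcal/mol in the median against 0.6 kcal/mol; the 1.4 kcal/mol comes from the spread of the gaps' moves and says nothing of the error of either level.

With 0.7 kcal/mol, the move of this pair's gap lies within the allowance of 1.4 kcal/mol; the order of the two holds, with the trimethylsilyl member the lower at B3LYP-D3(BJ)/def2-SVP as at ωB97M-V/def2-TZVP.

How often such an estimate holds was counted on some computed cases of the class; for further cases it may hold less often.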